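`C[N+:8](C)([O-:7])[CH2:3]/[CH:1]=[CH:5]/c1ccco1`

C5-O7 has to form and C3-N8 has to break in `C[N+:8](C)([O-:7])[CH2:3]/[CH:1]=[CH:5]/c1ccco1>>C[N:8](C)[O:7][C@@H:5](c1ccco1)[CH:1]=[CH2:3]`. I read the left side. N8 carries the positive formal charge and O7 the negative one. N8 also holds two methyl groups and C3. C3 leads through C1 to C5, and C5 bears the furan ring. Now the right side. N8 keeps O7 and both methyl groups, and it has given up C3. O7 now links N8 to C5. C5 keeps the furan ring and is a stereocentre as drawn. Both formal charges are gone. C1-C3 rises to a double bond. C5-C1 drops to a single bond.

As drawn, from left to right, this step is a [2,3]-Meisenheimer rearrangement of an allylic amine oxide.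

So I know what changes. Now I need the height of the saddle point between these two structures. How high is it? Where does that number move when I change the kind of energy? Where does it move when I keep the geometries and change the level? And where does the step end? I fix my convention before I quote anything: energies are given in electronic energy at ωB97M-V/def2-TZVP//B3LYP-D3(BJ)/def2-SVP in the gas phase and a barrier is counted from the reactant at its lowest located minimum, unless something else is named.

The calculation gives this step a barrier of 21.4 kcal/mol above the reactant at its lowest located minimum, in electronic energy at ωB97M-V/def2-TZVP//B3LYP-D3(BJ)/def2-SVP in the gas phase. I take that as my starting point and change one thing at a time.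

Zero-point energy comes in, and I write down a barrier of 19.5 kcal/mol above the reactant at its lowest located minimum, in electronic energy with zero-point energy at ωB97M-V/def2-TZVP//B3LYP-D3(BJ)/def2-SVP in the gas phase. Enthalpy is my next stop, with a barrier of 19.5 kcal/mol above the reactant at its lowest located minimum, in enthalpy at ωB97M-V/def2-TZVP//B3LYP-D3(BJ)/def2-SVP in the gas phase. I turn to free energy now, and its harmonic form comes to a barrier of 19.8 kcal/mol above the reactant at its lowest located minimum, in free energy (harmonic, 1 atm) at ωB97M-V/def2-TZVP//B3LYP-D3(BJ)/def2-SVP in the gas phase. The low modes get their own treatment next, and I note a barrier of 19.6 kcal/mol above the reactant at its lowest located minimum, in free energy (low modes after Grimme, 1 atm) at ωB97M-V/def2-TZVP//B3LYP-D3(BJ)/def2-SVP in the gas phase. Beside that I place one shift on the geometry's own level: going from electronic energy to free energy (low modes after Grimme, 1 atm) at B3LYP-D3(BJ)/def2-SVP in the gas phase lowers the barrier, counted from the reactant at its lowest located minimum, by 1.8 kcal/mol.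

One setting remains, the standard state. A standard state fixes the reference concentration of each dissolved species, and with it the zero of that species' free energy. I switch it now. The harmonic treatment stands at a barrier of 19.8 kcal/mol above the reactant at its lowest located minimum, in free energy (harmonic, 1 M) at ωB97M-V/def2-TZVP//B3LYP-D3(BJ)/def2-SVP in the gas phase. The low-mode treatment stands at a barrier of 19.6 kcal/mol above the reactant at its lowest located minimum, in free energy (low modes after Grimme, 1 M) at ωB97M-V/def2-TZVP//B3LYP-D3(BJ)/def2-SVP in the gas phase.

That finishes the kinds of energy. I go back to the bare electronic energy and freeze the structures. Only the level changes from here on.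

One set of structures, the saddle point and the minima on both sides as optimised at B3LYP-D3(BJ)/def2-SVP, gives a barrier in electronic energy above the reactant at its lowest located minimum in the gas phase of 9.8 kcal/mol at B3LYP-D3(BJ)/def2-SVP, 12.2 kcal/mol at B3LYP-D3(BJ)/def2-TZVP, 16.0 kcal/mol at PBE0-D3(BJ)/def2-TZVP and 21.4 kcal/mol at ωB97M-V/def2-TZVP. I measure each step against the starting level. For the larger basis, from B3LYP-D3(BJ)/def2-SVP to B3LYP-D3(BJ)/def2-TZVP//B3LYP-D3(BJ)/def2-SVP the barrier, counted from the reactant at its lowest located minimum, rises by 2.4 kcal/mol; both barriers are in electronic energy in the gas phase. For the change of functional as well, from B3LYP-D3(BJ)/def2-SVP to PBE0-D3(BJ)/def2-TZVP//B3LYP-D3(BJ)/def2-SVP the barrier, counted from the reactant at its lowest located minimum, rises by 6.2 kcal/mol; both barriers are in electronic energy in the gas phase.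

Last question: where does the step end? The path shows a -8.1 kcal/mol reaction energy between the minima at the two ends of the path, in electronic energy at B3LYP-D3(BJ)/def2-SVP in the gas phase. It also shows a -8.0 kcal/mol reaction energy between the minima at the two ends of the path, in electronic energy at ωB97M-V/def2-TZVP//B3LYP-D3(BJ)/def2-SVP in the gas phase.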